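`C[S@:7]([CH2:6][C:2](C=O)=[CH2:3])=[O:4]>>C[S:7][O:4][CH2:3][C:2](C=O)=[CH2:6]`

`C[S@:7]([CH2:6][C:2](c1cc(F)cc(F)c1)=[CH2:3])=[O:4]>>C[S:7][O:4][CH2:3][C:2](c1cc(F)cc(F)c1)=[CH2:6]`

As drawn, from left to right, either reaction is a [2,3]-sigmatropic rearrangement of an allylic sulfoxide or selenoxide (the Mislow-Evans type).

In the formyl member and the 3,5-difluorophenyl member alike, sulfur S7 carries a methyl group and the oxygen O4 and is bonded to the methylene carbon C6. C6 is bonded to C2, and C2 is double-bonded to the terminal methylene carbon C3. S7 is drawn as a stereocentre in each reactant. In each reaction, the new bond C3-O4 forms and C6-S7 breaks in the same step. C3-C2 drops to a single bond, C2-C6 rises to a double bond, and S7-O4 drops to a single bond. The reacting atoms C3, C2, C6, S7 and O4 form a ring of five atoms at the transition state. The group that is changed sits on C2: a formyl group, bonded through its carbonyl carbon, in the formyl member, and a phenyl ring with two meta fluorine atoms in the 3,5-difluorophenyl member. C2 is an end of neither C3-O4 nor C6-S7, and it stands next to C3 and to C6. In each product, S7 carries the methyl group and O4, O4 is bonded to C3, and C3 to C2. C2 holds C6 as a terminal methylene and keeps its group, and S7 is no stereocentre.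

Electronic energy and the gas phase apply to every barrier here; no structure is optimised anew for either level: the geometries are those of B3LYP-D3(BJ)/def2-SVP; the zero of both barriers is the reactant at its lowest located minimum; at 1.0 kcal/mol or less a gap counts as too close to call.

For the formyl member the barrier at B3LYP-D3(BJ)/def2-SVP is 13.2 kcal/mol, for the 3,5-difluorophenyl member it is 11.9 kcal/mol: the 3,5-difluorophenyl member has the lower barrier, by 1.3 kcal/mol.

The formyl member comes to a barrier of 20.3 kcal/mol at B3LYP-D3(BJ)/def2-TZVP, the 3,5-difluorophenyl member to one of 18.7 kcal/mol; the 3,5-difluorophenyl member's is the lower by 1.6 kcal/mol.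

Going from B3LYP-D3(BJ)/def2-SVP to B3LYP-D3(BJ)/def2-TZVP, the barrier of the formyl member moves by +7.1 kcal/mol, that of the 3,5-difluorophenyl member by +6.8 kcal/mol; taken as the 3,5-difluorophenyl member's barrier less the formyl member's, the gap is -1.3 kcal/mol at B3LYP-D3(BJ)/def2-SVP and -1.6 kcal/mol at B3LYP-D3(BJ)/def2-TZVP, a move of 0.3 kcal/mol.

Over 131 counted pairs, made of 119 reactions of this class, 6.2 kcal/mol is the median size of a barrier's move and 0.6 kcal/mol that of a gap's; eight of ten gaps move by 1.1 kcal/mol or less; 76 of the pairs have a gap that is called at B3LYP-D3(BJ)/def2-SVP: at B3LYP-D3(BJ)/def2-TZVP the order is kept in 64 of these, turned round in none and too close to call in 12; this pair is one of those counted.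

Should a further pair of this class come up, the gap at B3LYP-D3(BJ)/def2-SVP stands for the gap at B3LYP-D3(BJ)/def2-TZVP, give or take 1.1 kcal/mol in eight cases of ten; against a gap's 0.6 kcal/mol, a barrier's own median move is 6.2 kcal/mol: twice as much or more; how true either level is lies outside these numbers.

Here the gap moves by 0.3 kcal/mol, which is within the allowance of 1.1 kcal/mol; and the order stands: the lower barrier is the 3,5-difluorophenyl member's at B3LYP-D3(BJ)/def2-SVP and at B3LYP-D3(BJ)/def2-TZVP.

How often such an estimate holds was counted on some computed cases of the class; for further cases it may hold less often.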